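Let us begin with what the forecaster could see, and what not. It saw the two drawn molecules, the bonds that change, the level and the medium. It saw no computed number. On the board we write the reaction as `[CH:4]#[N+:2][O-:8].COC(=O)[C:6](SC)=[CH2:1]>>COC(=O)[C@@:6]1(SC)[CH:4]=[N:2][O:8][CH2:1]1`. For names, partner A is `[CH:4]#[N+:2][O-:8]`, which bears N2, C4 and O8, and partner B is `[CH2:1]=[C:6](SC)C(=O)OC`, which bears C1 and C6. Reading the drawing, C4 and O8 are the two ends of the three-atom unit of partner A, with N2 between them. In partner B, C6 bears both the ester group and the methylthio group, and C1 is a plain methylene end. The new bonds are C4-C6 and O8-C1, and with them a five-membered ring closes in the product. C6 ends up with four non-hydrogen neighbours there.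

Now the forecaster's reasoning. The forecaster thought of C4 as the electrophilic end of the dipole and of O8 as the nucleophilic end. It reasoned that the dipole carbon would normally go to the unsubstituted methylene end. The forecaster judged the orientation asked about to be the disfavoured one, and it expected the barrier to sit above that of an unsubstituted alkene. It expected a further penalty in free energy for bringing two molecules together. For the geometry, the forecaster expected bonding at the doubly substituted carbon to be somewhat delayed. It also thought that the methylthio group would push charge toward the methylene end, which the oxygen should not exploit well. The forecaster concluded that the two new bonds would come out alike in length, and that both would be long. The forecaster pictured a ring still open and an alkene only slightly pyramidalised, and its committed guess for the position of the transition state was central.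

We turn to the optimised saddle point, where the reacting atoms form a ring of five atoms and the ester carbonyl group is s-cis to the reacting C1-C6 double bond. We look at the carbon-carbon contact and find a C4-C6 distance of 2.18 Å at the transition state. The forecast of 2.28 Å for C4-C6 came out 0.10 Å too long, which counts as a hit. On the oxygen side the structure has an O8-C1 distance of 2.22 Å. For that second contact, the forecast of 2.30 Å for O8-C1 came out 0.08 Å too long, which counts as a hit.

How far have the bonds come? A word on definitions: bond orders are Wiberg bond orders in the IAO basis and charges are IAO charges, at B3LYP-D3(BJ)/def2-SVP. By that count, C4-C6 has covered 31% of the way to its product bond order at the transition state, and O8-C1 has covered 30% of the way to its product bond order. As for the course of the path, the path runs in one stage. On the position of the saddle point, the blind forecast that the transition state would be central does not hold: the transition state is early.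

What does it cost to get there? Our convention: energies are given in free energy (low modes after Grimme, 1 M) at ωB97M-V/def2-TZVP//B3LYP-D3(BJ)/def2-SVP in the gas phase, unless something else is named, and a barrier is counted from the separated molecules. We split the electronic climb into its parts, and the electronic distortion energy of partner A at B3LYP-D3(BJ)/def2-SVP in the gas phase, 21.9 kcal/mol, is larger than that of partner B, 6.2 kcal/mol. Against that stands an electronic interaction energy of -15.8 kcal/mol between the two distorted partners at the transition state at B3LYP-D3(BJ)/def2-SVP in the gas phase. The frontier orbitals give us two gaps to set side by side, and the gap from the HOMO of partner A to the LUMO of partner B at B3LYP-D3(BJ)/def2-SVP, 6.3 eV, and the gap from the HOMO of partner B to the LUMO of partner A at B3LYP-D3(BJ)/def2-SVP, 6.4 eV, are about the same. The product side lies at a -29.7 kcal/mol reaction energy in free energy (low modes after Grimme, 1 M) between the separate, relaxed molecules of the two sides at ωB97M-V/def2-TZVP//B3LYP-D3(BJ)/def2-SVP in the gas phase. The climb itself comes out as a 27.2 kcal/mol barrier in free energy (low modes after Grimme, 1 M) above the separated molecules at ωB97M-V/def2-TZVP//B3LYP-D3(BJ)/def2-SVP in the gas phase. The blind forecast of 25.5 kcal/mol for the barrier in free energy (low modes after Grimme, 1 M) above the separated molecules at ωB97M-V/def2-TZVP//B3LYP-D3(BJ)/def2-SVP in the gas phase came out 1.7 kcal/mol too low, which counts as a hit.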